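What barrier and what transition state belong to the step `[CH2:9]=[O+:1][O-:7].c1cc([CH:8]=[CH2:6])cs1>>c1cc([C@H:8]2[CH2:9][O:1][O:7][CH2:6]2)cs1`?

At first sight the forecaster thought the carbonyl oxide a highly reactive and polarizable dipole with a small frontier-orbital gap to the alkene. The step drawn here, read from left to right, is a 1,3-dipolar cycloaddition of a carbonyl oxide to an alkene. Partner A is `[CH2:9]=[O+:1][O-:7]`, which bears O1, O7 and C9, and partner B is `[CH2:6]=[CH:8]c1ccsc1`, which bears C6 and C8.

The drawing gives the rest of the starting point. C9 carries two hydrogens and is doubly bonded to O1, which bears the formal positive charge, and O7 bears the formal negative charge. The thiophene ring stands on C8, and C6 is the unsubstituted end of the vinyl group. C9-C8 forms and O7-C6 forms in the same step, while C9-O1 drops to a single bond and C8-C6 drops to a single bond. The product holds a five-membered ring with two neighbouring oxygen atoms, and the thiophene ring hangs on it as a substituent.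

The forecaster inferred that the intrinsic electronic barrier should be very small. It reasoned that the free-energy cost from the complex should come chiefly from tightening that complex into an ordered arrangement. The forecaster reasoned that the thiophene ring could delocalize positive charge building at C8. Mistaking O7 for the electrophilic end, which in a carbonyl oxide is the carbon, it expected O7 to engage the unsubstituted C6 first, and it expected C9-C8 to lag at the conjugated carbon. It therefore expected O7-C6 to be the shorter forming bond at the transition state, with both bonds still long. The forecaster concluded from its barrier and from a strongly exergonic reaction that the transition state should come early.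

The answer begins with the energies, and for these, unless something else is named, an energy here is a free energy (low modes after Grimme, 1 atm) at ωB97M-V/def2-TZVP on geometries from B3LYP-D3(BJ)/def2-SVP in the gas phase, and a barrier is counted from the complex of the two partners. For the whole step the calculation has a reaction energy in free energy (low modes after Grimme, 1 atm) between the minima at the two ends of the path at ωB97M-V/def2-TZVP//B3LYP-D3(BJ)/def2-SVP in the gas phase that comes to -55.9 kcal/mol.

How high is the climb from the complex to the saddle point? With the saddle point and the minima on both sides kept as optimised at B3LYP-D3(BJ)/def2-SVP, the barrier in free energy (low modes after Grimme, 1 atm) above the complex of the two partners in the gas phase comes to 4.6 kcal/mol at B3LYP-D3(BJ)/def2-SVP, 4.4 kcal/mol at B3LYP-D3(BJ)/6-31G(d), 5.0 kcal/mol at B3LYP-D3(BJ)/def2-TZVP, 5.9 kcal/mol at M06-2X/6-31G(d) and 5.3 kcal/mol at ωB97M-V/def2-TZVP. The blind forecast of 8.0 kcal/mol for the barrier in free energy (low modes after Grimme, 1 atm) above the complex of the two partners at ωB97M-V/def2-TZVP//B3LYP-D3(BJ)/def2-SVP in the gas phase was 2.7 kcal/mol too high.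

What does reaching the saddle point cost each partner? The electronic distortion energy of partner B at B3LYP-D3(BJ)/def2-SVP in the gas phase, 2.2 kcal/mol, is smaller than that of partner A, 3.6 kcal/mol. Against these distortions stands an electronic interaction energy of -11.8 kcal/mol between the two distorted partners at the transition state at B3LYP-D3(BJ)/def2-SVP in the gas phase.

The geometry of the saddle point comes next, one forming bond at a time. The endo structure has C9-C8 at 2.44 Å at the transition state; the forecast of 2.45 Å for C9-C8 was 0.01 Å too long, which counts as a hit. For the oxygen-carbon bond it has O7-C6 at 2.35 Å, and the forecast of 2.10 Å for O7-C6 was 0.25 Å too short. The product end of the path has C9-C8 at 1.55 Å at the product end of the path and O7-C6 at 1.42 Å.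

Bond orders and charges describe the same saddle point. By bond order is meant the Wiberg bond order in the IAO basis, by charge the IAO charge, at B3LYP-D3(BJ)/def2-SVP. On the flow of charge, partner B has given up 0.05 e of charge at the transition state, and partner A has taken up 0.05 e of charge at the transition state.

The last part of the answer concerns how far the step has come at the saddle point. The structure carries a C9-C8 bond order of 0.21 at the transition state and an O7-C6 bond order of 0.21. The two bonds drawn double in the reactants stand at a C9-O1 bond order of 1.43 and a C8-C6 bond order of 1.66. At the transition state, O7-C6 and C9-C8 are about equally far along, with a synchronicity of 0.99 at the transition state. In terms of bond order, C9-C8 has covered 20% of the way to its product bond order at the transition state, and O7-C6 has covered 21% of the way to its product bond order. On average the two forming bonds stand at 21% of their change in bond order. The blind forecast that the transition state would be early holds: this is an early transition state.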